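`CC(C)/[CH:2]=[S+:5]/[O-:4].FC(F)(F)[C:1]#[CH:6]>>CC(C)[C@H:2]1[S:5][O:4][CH:6]=[C:1]1C(F)(F)F`

`Fc1ccccc1/[CH:2]=[S+:5]/[O-:4].FC(F)(F)[C:1]#[CH:6]>>Fc1ccccc1[C@H:2]1[S:5][O:4][CH:6]=[C:1]1C(F)(F)F`

One class holds both reactions shown: taken from left to right as drawn, either one is a 1,3-dipolar cycloaddition of a sulfine (a thiocarbonyl oxide) to an alkyne.

One group separates the two structures: C2 carries an isopropyl group in the isopropyl member and a 2-fluorophenyl group in the 2-fluorophenyl member. The left-hand side of each reaction holds a sulfine and an alkyne. In the sulfine, C2 bears one hydrogen and the varied group and is double-bonded to S5; S5 carries the positive formal charge and is bonded to O4, which carries the negative one. In the alkyne, a triple bond joins C1, which bears the trifluoromethyl group, to C6, which bears a hydrogen. The right-hand side of each reaction is one neutral molecule with a ring of five atoms, in the sequence C2, S5, O4, C6, C1. Two bonds form, C2-C1 and O4-C6, and they close this ring. C2-S5 drops to a single bond, and C1-C6, triple on the left, is drawn double on the right. The formal charges on S5 and O4 are gone, and no drawn bond breaks. On both sides of both reactions the changed group stands directly on C2, an atom whose bonds change: at the double bond to S5 on the left, and at the new bond to C1 on the right. In the isopropyl member, the carbon bound to C2 carries two methyl groups. In the 2-fluorophenyl member, that carbon belongs to a benzene ring, and the fluorine stands on the adjacent ring carbon, three bonds from C2.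

Both reaction energies are defined alike: the difference between the separate, relaxed molecules of the two sides, with the left-hand side subtracted; which member has the lower, that is the more negative, reaction energy is said only for differences above 1.0 kcal/mol; the four reaction energies are electronic energies, computed for the gas phase; at neither level is a structure relaxed again: reactants and products stand as optimised at B3LYP-D3(BJ)/def2-SVP.

At B3LYP-D3(BJ)/def2-SVP the isopropyl member shows a reaction energy of -75.5 kcal/mol, the 2-fluorophenyl member one of -69.5 kcal/mol; the isopropyl member's reaction energy is the lower of the two, by 6.0 kcal/mol.

The isopropyl member has a reaction energy of -61.2 kcal/mol at ωB97M-V/def2-TZVP, the 2-fluorophenyl member one of -58.5 kcal/mol, so that the isopropyl member lies 2.7 kcal/mol lower.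

The 2-fluorophenyl member's reaction energy less the isopropyl member's equals the energy of an exchange on paper, in which the 2-fluorophenyl member's reaction runs forwards and the isopropyl member's backwards.

The step from B3LYP-D3(BJ)/def2-SVP to ωB97M-V/def2-TZVP changes the reaction energy of the isopropyl member by +14.3 kcal/mol and that of the 2-fluorophenyl member by +11.0 kcal/mol; the difference between the two changes by 3.3 kcal/mol, from +6.0 kcal/mol to +2.7 kcal/mol.

The count for this class covers 566 pairs built from 461 reactions: by size, reaction energies shift by 11.6 kcal/mol in the median and differences change by 0.6 kcal/mol; eight in ten differences change by no more than 1.8 kcal/mol; a lower member is named at B3LYP-D3(BJ)/def2-SVP in 435 pairs; at ωB97M-V/def2-TZVP that member stays lower in 374, gives way in none, and the call is too close in 61; this pair is part of that count.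

If the pair is a new one of this class, estimate the difference at ωB97M-V/def2-TZVP by the one at B3LYP-D3(BJ)/def2-SVP; eight times out of ten the two lie within 1.8 kcal/mol; the ranking is kept in 374 of 435 ranked pairs; the 0.6 kcal/mol of a difference compares with 11.6 kcal/mol for a reaction energy on its own: at least double; the counts compare one setting with the other and give no verdict on either level.

The rule, applied to this pair, misses by 3.3 kcal/mol, outside the 1.8 kcal/mol allowed; and the isopropyl member keeps the lower reaction energy from B3LYP-D3(BJ)/def2-SVP to ωB97M-V/def2-TZVP.

How often such an estimate holds was counted on some computed cases of the class; for further cases it may hold less often.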